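Groups around the reacting atoms in `Fc1cccc([C:8](=[O:5])[N-:7][N+:9]#[C:3]c2ccccc2)c1>>Fc1cccc(-[c:8]2[o:5][c:3](-c3ccccc3)[n:9][n:7]2)c1`: a phenyl ring sits on C3 and a meta-fluorophenyl ring sits on C8. The step drawn here, read from left to right, is a ring closure of an N-acyl nitrile imine to a 1,3,4-oxadiazole.

The reactant `Fc1cccc([C:8](=[O:5])[N-:7][N+:9]#[C:3]c2ccccc2)c1` is one open chain running between the two aryl rings: aryl, C8, N7, N9, C3, aryl. C8 carries O5 as a carbonyl oxygen, doubly bonded, and is singly bonded to N7. N7 bears the formal negative charge. N9 bears the formal positive charge and is triply bonded to C3. The two formal charges sit on adjacent nitrogens, and the molecule as a whole is neutral. As drawn, C3 has two neighbours, N9 and its phenyl ring, and O5 has one, C8. Neither C3 nor O5 bears a hydrogen. No atom enters or leaves, and reactant and product are isomers. The atoms O5, C8, N7, N9 and C3 make a chain with O5 and C3 at its two ends.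

One new bond joins those two ends: C3-O5 forms. Nothing breaks. With the product ring drawn with localized bonds, three bonds change order. C8-O5 drops to a single bond. N7-C8 rises to a double bond. C3-N9 goes from triple to double. N7 and N9 stay joined, and each aryl ring stays on its carbon.

The product `Fc1cccc(-[c:8]2[o:5][c:3](-c3ccccc3)[n:9][n:7]2)c1` has a new five-membered ring, with its two nitrogens adjacent and its oxygen between the two ring carbons, and it carries no formal charges.

The geometries come from B3LYP-D3(BJ)/def2-SVP; the barriers, electronic energies in the gas phase, count from the reactant at its lowest located minimum. The barrier of this step: 8.5 kcal/mol at M06-2X/def2-TZVP; 5.3 kcal/mol at ωB97M-V/def2-TZVP; the move, -3.2 kcal/mol. Of its class 44 steps are computed alike: for them that move has a median of -3.3 kcal/mol, and eight of ten lie between -3.6 kcal/mol and -3.2 kcal/mol: this step lies at the upper edge of that span. For a next step of this class computed alike: add the class's median to the barrier at M06-2X/def2-TZVP and allow for 0.3 kcal/mol: so near the sum came to the barrier at ωB97M-V/def2-TZVP in eight of ten or more of these steps. On this step itself 8.5 kcal/mol with the median added gives 5.2 kcal/mol, 0.1 kcal/mol from the 5.3 kcal/mol at ωB97M-V/def2-TZVP: within that allowance.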